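How do I work through this step from its structures, and what can I say about its barrier?

Read the bonds to be made and broken off the reaction as drawn, `COC[S:8]C.Clc1ccc([C:2](=[O:5])[O:6][OH:9])cc1>>COC[S@@:8](C)=[O:9].Clc1ccc([C:2]([OH:5])=[O:6])cc1`: S8-O9 and H9-O5 have to form, while O9-H9 and O9-O6 have to break. As drawn, from left to right, this step is an oxidation of a sulfide or thiophene at sulfur by a peracid.

Take the two molecules in turn. The sulfide is an open chain. Its sulfur, S8, carries two single bonds to carbon, one to a methyl group and one to a methoxymethyl group, whose ether oxygen stands one carbon away from S8. The peracid is built on a six-membered benzene ring, with chlorine on one ring carbon and the peroxy acid group on the ring carbon opposite. In that group, C2 is attached to the ring and carries a double bond to O5 and a single bond to O6. O6 is joined to O9 by a single bond, and O9 carries H9.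

Now follow O9, the atom that changes partners. It parts from O6 and from H9 and bonds to S8, which takes it out of the peracid and onto the sulfur. H9 passes to O5, the carbonyl oxygen of the same group. At C2, the two carbon-oxygen bonds exchange their roles: O6-C2 rises to a double bond and C2-O5 drops to a single bond.

Two things are new in the products: a sulfoxide, with S8 drawn in a defined configuration and double-bonded to O9, and a carboxylic acid where the peracid group stood. The ring, the chlorine and the methoxymethyl group stay as drawn.

Counted from the separated molecules: electronic energies, gas phase, geometries from B3LYP-D3(BJ)/def2-SVP throughout. The barrier of this step: 8.4 kcal/mol at B3LYP/def2-SVP; 4.1 kcal/mol at B3LYP-D3(BJ)/def2-SVP; the move, -4.3 kcal/mol. Its class, 68 steps computed alike, has a median of -3.8 kcal/mol for that change, with eight of ten from -5.6 kcal/mol to -3.2 kcal/mol: this step lies inside that span. A next step of this class computed alike: its barrier at B3LYP/def2-SVP plus the class's median, give or take 1.8 kcal/mol, is what to expect at B3LYP-D3(BJ)/def2-SVP: it held in eight of ten or more of these steps. For this step the sum is 4.6 kcal/mol and the barrier at B3LYP-D3(BJ)/def2-SVP 4.1 kcal/mol: 0.5 kcal/mol apart, within the allowance; taken as it is, the barrier at B3LYP/def2-SVP misses that at B3LYP-D3(BJ)/def2-SVP by 4.3 kcal/mol; this step is itself among the 68 steps counted.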